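Chlorine stands at the reacting carbons of both molecules in the reaction as drawn, `Cl[C:1]1=[CH:6]C[CH:9]=[CH:2]1.O=C[C:5](Cl)=[CH2:8]>>O=C[C@:5]1(Cl)[C@H:6]2C[C@H:9]([CH:2]=[C:1]2Cl)[CH2:8]1`. The step drawn here, read from left to right, is a Diels-Alder reaction.

The diene, `Cl[C:1]1=[CH:6]C[CH:9]=[CH:2]1`, is a chlorocyclopentadiene: a five-membered ring with double bonds C6-C1 and C2-C9, linked through C1-C2, which is drawn as a single bond. The fifth ring atom is an unlabelled methylene carbon that stands between the diene termini C6 and C9, and each of these termini carries one hydrogen. Chlorine sits on C1, an inner carbon of the diene and the neighbour of C6. C2, the other inner carbon, carries one hydrogen. The second molecule, `O=C[C:5](Cl)=[CH2:8]`, is an aldehyde with one carbon-carbon double bond, C5-C8. C8 is a methylene end with two hydrogens. C5 carries both the chlorine and the formyl group, so both groups of this molecule stand on one reacting atom.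

Two bonds form. C6-C5 forms between the neighbour of the chlorine-bearing C1 and the carbon with the chlorine and the formyl group. C9-C8 forms between the other terminus and the methylene end. C5-C8 drops to a single bond. C6-C1 drops to a single bond, C2-C9 drops to a single bond, and C1-C2 rises to a double bond.

The product, `O=C[C@:5]1(Cl)[C@H:6]2C[C@H:9]([CH:2]=[C:1]2Cl)[CH2:8]1`, holds a new six-membered ring of C5, C6, C1, C2, C9 and C8, spanned by the old methylene carbon between C6 and C9. C5 now bears chlorine, the formyl group, C6 and C8, while C1 bears its chlorine on the new double bond. The transition state of this step is endo, with the formyl group s-cis to the C5-C8 double bond, and at the saddle point the reacting atoms form a ring of six atoms.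

Electronic energies in the gas phase, barriers from the separated molecules; both levels on geometries from B3LYP-D3(BJ)/def2-SVP. +7.3 kcal/mol: by so much this step's barrier moves from B3LYP-D3(BJ)/def2-SVP, 5.2 kcal/mol, to ωB97M-V/def2-TZVP, 12.5 kcal/mol. That move has a median of +6.7 kcal/mol in its class (3,831 steps computed alike) and runs from +4.2 kcal/mol to +8.0 kcal/mol in eight of ten: this step lies inside that span. For a next step of this class computed alike: add the class's median to the barrier at B3LYP-D3(BJ)/def2-SVP and allow for 2.5 kcal/mol: so near the sum came to the barrier at ωB97M-V/def2-TZVP in eight of ten or more of these steps. For this step the sum is 11.9 kcal/mol and the barrier at ωB97M-V/def2-TZVP 12.5 kcal/mol: 0.6 kcal/mol apart, within the allowance.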